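`C[C:8](O)([CH3:1])[C:2](C)(C)[CH:4]=O`

Start with the drawing: C2 is a quaternary carbon carrying two methyl groups and the formyl carbon C4, and it is bonded to C8, which carries the hydroxyl group, the methyl carbon C1 and one further methyl group: `C[C:8](O)([CH3:1])[C:2](C)(C)[CH:4]=O>>C[C:8](O)=[C:2](C)C.O=[CH:4][CH3:1]`. A carbon-carbon bond forms, two carbon-carbon bonds break and a carbon-carbon single bond becomes a double bond: this step and the other members of its class, steps that start from one molecule, taken from two public data sets and computed anew, share this pattern of bonds. Of a structure only the changing bonds, and which of them have an atom in common, decide on membership; 10 non-hydrogen atoms is the largest member's size. The reactant is one molecule, a beta-hydroxy aldehyde: its chain runs from the carbinol carbon C8 through C2 to the aldehyde carbon C4. Neither C8 nor C2 bears a hydrogen. C1 carries three hydrogens, and C4 carries one hydrogen and the carbonyl oxygen. Four carbons carry all the change: C1, C2, C4 and C8. C8-C1 breaks, the bond from the carbinol carbon to its methyl carbon. C2-C4 breaks, the bond from the quaternary carbon to the formyl carbon. C1-C4 forms, joining that methyl carbon to the formyl carbon. C8-C2 rises to a double bond. At the saddle point the reacting atoms form a ring of four atoms. The products are two molecules. One is an enol: its new double bond joins C8, which now bears the hydroxyl group and one methyl group, to C2, which now bears two methyl groups. The other is acetaldehyde, where C4 now bears C1, its hydrogen and its oxygen. In this class one molecule passes through the saddle point; its barriers here are measured from the minimum at the reactant end of the path, at B3LYP-D3(BJ)/def2-SVP, on that level's own geometries and harmonic frequencies, the gas ideal at 1 atm, 298.15 K. From electronic to Gibbs free energy a barrier adds three changes: zero-point energy, thermal enthalpy, and entropy times minus the temperature. In electronic energy the barrier is 68.5 kcal/mol, in free energy 67.1 kcal/mol: this step's correction comes to -1.4 kcal/mol. In the 406 steps counted for this class the median correction is -2.1 kcal/mol, four in five from -3.5 kcal/mol to -1.0 kcal/mol; this step's correction lies inside that range. For a further step of the class: its electronic barrier less 2.1 kcal/mol, margin 1.4 kcal/mol: enough in at least four of five counted steps. For this step the median correction gives 66.4 kcal/mol, the computed barrier 67.1 kcal/mol: a gap of 0.7 kcal/mol, inside the margin.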